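`N[C:8](N)=[N:3]C[N:1]=[O:4]`

Four atoms, N1, O4, C8 and N3, make up the ring of reacting atoms at the saddle point of the step `N[C:8](N)=[N:3]C[N:1]=[O:4]>>N[C:8]1(N)[O:4][N:1]2C[N:3]21`. In the reactant `N[C:8](N)=[N:3]C[N:1]=[O:4]` these four belong to two double bonds that are held apart by a methylene group. One is the nitroso group, N1 joined to O4. The other is the guanidine unit, in which C8 carries two amino groups and is doubly bonded to N3. The product `N[C:8]1(N)[O:4][N:1]2C[N:3]21` is bicyclic. N1-N3 forms, and this closes a three-membered ring through the methylene carbon. C8-O4 forms, and this closes a four-membered ring fused to it along the nitrogen-nitrogen bond. C8-N3 drops to a single bond, and N1-O4 drops to a single bond as well. Both amino groups stay on C8 throughout.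

The saddle point and the minima on either side of it were optimised at B3LYP-D3(BJ)/def2-SVP in the gas phase. The two other levels treated here enter as single points on those geometries. How high is the barrier for closing two small rings in the same step? How does the number respond when the level is changed? And what does the product cost against the reactant?

As to convention, what follows is electronic energy at B3LYP-D3(BJ)/def2-SVP in the gas phase wherever nothing else is named, with each barrier counted from the minimum at the reactant end of the path. For the climb to the saddle point, on the geometries optimised at B3LYP-D3(BJ)/def2-SVP, the saddle point's and those of the minima on both sides, the barrier in electronic energy above the minimum at the reactant end of the path in the gas phase comes to 54.4 kcal/mol at M06-2X/def2-TZVP, 52.8 kcal/mol at ωB97M-V/def2-TZVP and 56.0 kcal/mol at B3LYP-D3(BJ)/def2-SVP.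

The energy of the bicyclic product is a separate matter. At the geometry's own level the calculation gives a reaction energy of 42.4 kcal/mol in electronic energy between the minima at the two ends of the path at B3LYP-D3(BJ)/def2-SVP in the gas phase. The first single-point level yields a reaction energy of 34.8 kcal/mol in electronic energy between the minima at the two ends of the path at M06-2X/def2-TZVP//B3LYP-D3(BJ)/def2-SVP in the gas phase. The second yields a reaction energy of 34.4 kcal/mol in electronic energy between the minima at the two ends of the path at ωB97M-V/def2-TZVP//B3LYP-D3(BJ)/def2-SVP in the gas phase.

There remain the shifts of the barrier against the level of the geometry, taken in the same order. According to the calculation, going from B3LYP-D3(BJ)/def2-SVP to M06-2X/def2-TZVP//B3LYP-D3(BJ)/def2-SVP, in electronic energy in the gas phase, lowers the barrier, counted from the minimum at the reactant end of the path, by 1.6 kcal/mol. For the other functional, going from B3LYP-D3(BJ)/def2-SVP to ωB97M-V/def2-TZVP//B3LYP-D3(BJ)/def2-SVP, in electronic energy in the gas phase, lowers the barrier, counted from the minimum at the reactant end of the path, by 3.1 kcal/mol.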